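`COC1C[N:1]([CH3:8])[CH2:6]1`

The bonds to be made and broken, H6-H8, C8-H8 and C6-H6, belong to the reaction `COC1C[N:1]([CH3:8])[CH2:6]1>>CO[C@@H]1C[N+:1]([CH2-:8])=[CH:6]1.[H][H]`. The steps of one class all share one pattern of changing bonds between the same elements; in this step a hydrogen-hydrogen bond forms, two carbon-hydrogen bonds break and a carbon-nitrogen single bond becomes a double bond; the members are steps that start from one molecule, taken from two public data sets and computed anew. For the class it counts which bonds change and which of them share an atom, nothing else in the molecule; no member has more than 7 non-hydrogen atoms.

The reactant `COC1C[N:1]([CH3:8])[CH2:6]1` is a saturated four-membered ring of three carbons and one nitrogen. N1 is the ring nitrogen and bears a methyl group, C8, outside the ring. C6 is a ring methylene bonded to N1; its other neighbour is the ring carbon that carries the methoxy group, and an unlabelled methylene links that carbon back to N1. The two hydrogens that leave come from different carbons: H8 from the methyl carbon C8 and H6 from the ring carbon C6. C8-H8 breaks, C6-H6 breaks, and H6-H8 forms, which gives dihydrogen, `[H][H]`, as the other product. At the saddle point the reacting atoms H6, H8, C8, N1 and C6 form a ring of five atoms. In the organic product `[CH2-:8][N+:1]1=[CH:6][C@H](OC)C1`, C6-N1 rises to a double bond inside the ring; C6 bears one hydrogen, C8 is a methylene end with a formal negative charge, and N1 bears a formal positive charge.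

Barriers from the minimum at the reactant end of the path, in electronic energy, in the gas phase, on geometries optimised at B3LYP-D3(BJ)/def2-SVP. The barrier of this step: 69.7 kcal/mol at B3LYP/def2-SVP; 67.9 kcal/mol at B3LYP-D3(BJ)/def2-SVP; the move, -1.8 kcal/mol. In its class, 49 steps computed alike, the same change comes to -1.6 kcal/mol in the median and to between -2.1 kcal/mol and -1.2 kcal/mol in eight of ten: this step lies inside that span. For a next step of this class computed alike, add the class's median to its barrier at B3LYP/def2-SVP and allow 0.5 kcal/mol either way for the barrier at B3LYP-D3(BJ)/def2-SVP: the sum lay that near in eight of ten or more of the steps counted. Taken as it is, this step's barrier at B3LYP/def2-SVP misses the one at B3LYP-D3(BJ)/def2-SVP by 1.8 kcal/mol; the sum with the median, 68.1 kcal/mol, is 0.2 kcal/mol off, within the allowance. This step is itself among the 49 steps counted.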